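I start with what is drawn. The diene is `N#C[C:8]([CH:6]=[CH2:5])=[CH2:3]`. A cyano group sits on C8, an inner carbon of the diene. C5 and C3 are the two methylene ends. C6 bears only hydrogen. The other molecule is `C/[CH:1]=[CH:2]/[N+](=O)[O-]`. A methyl group sits on C1, a nitro group on C2. The product is `C[C@@H:1]1[CH2:5][CH:6]=[C:8](C#N)[CH2:3][C@H:2]1[N+](=O)[O-]`, a ring of six carbons.

Now the bonds. C5-C1 forms. C3-C2 forms. C5-C6 drops to a single bond, and C8-C3 drops to a single bond as well. C1-C2 drops to a single bond. C6-C8 rises to a double bond. At the saddle point the reacting atoms form a ring of six atoms, and its shape is exo. In the product the cyano group ends up two ring atoms away from the carbon with the nitro group.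

I need an energy now, and a convention for it. I fix it once: what follows is electronic energy at B3LYP-D3(BJ)/def2-SVP in the gas phase wherever nothing else is named, with each barrier counted from the separated molecules. The saddle point and the minima on both sides were optimised at that level, and every other level is a single point on those structures.

How high is the barrier at the geometry's own level? The calculation finds a barrier of 10.5 kcal/mol in electronic energy above the separated molecules at B3LYP-D3(BJ)/def2-SVP in the gas phase.

What does each other level do to this number? I take them in order of their names. With the same basis set, going from B3LYP-D3(BJ)/def2-SVP to B3LYP/def2-SVP//B3LYP-D3(BJ)/def2-SVP, in electronic energy in the gas phase, raises the barrier, counted from the separated molecules, by 10.3 kcal/mol. Next, going from B3LYP-D3(BJ)/def2-SVP to B3LYP-D3(BJ)/def2-TZVP//B3LYP-D3(BJ)/def2-SVP, in electronic energy in the gas phase, raises the barrier, counted from the separated molecules, by 4.1 kcal/mol. Then a different functional: going from B3LYP-D3(BJ)/def2-SVP to M06-2X/def2-TZVP//B3LYP-D3(BJ)/def2-SVP, in electronic energy in the gas phase, raises the barrier, counted from the separated molecules, by 5.6 kcal/mol. For the fourth level, going from B3LYP-D3(BJ)/def2-SVP to PBE0-D3(BJ)/def2-TZVP//B3LYP-D3(BJ)/def2-SVP, in electronic energy in the gas phase, raises the barrier, counted from the separated molecules, by 1.4 kcal/mol. For the fifth, going from B3LYP-D3(BJ)/def2-SVP to ωB97X-D/def2-TZVP//B3LYP-D3(BJ)/def2-SVP, in electronic energy in the gas phase, raises the barrier, counted from the separated molecules, by 7.9 kcal/mol.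

Where do the barriers themselves stand? I set them side by side: keeping the structures of the saddle point and of the minima on both sides as B3LYP-D3(BJ)/def2-SVP gave them, the barrier in electronic energy above the separated molecules in the gas phase is 10.5 kcal/mol at B3LYP-D3(BJ)/def2-SVP, 20.8 kcal/mol at B3LYP/def2-SVP, 14.6 kcal/mol at B3LYP-D3(BJ)/def2-TZVP, 16.1 kcal/mol at M06-2X/def2-TZVP, 11.9 kcal/mol at PBE0-D3(BJ)/def2-TZVP and 18.4 kcal/mol at ωB97X-D/def2-TZVP.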